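Notes to self on the acetimidoyl shift. What the forecaster could see: the two drawn structures, `[H]/N=[C:2](/[N:4]=[N:3]\[H])[C:7](C)=N` going to `[H]/N=[C-:2]/[N+:4](=[N:3]\[H])[C:7](C)=N`, the list of bonds that change, and the method to be used. What it could not see: any energy, any length, any bond order from the calculation itself.

Reading the drawings. C7 carries a methyl group and an imino nitrogen, and in the reactant it is attached to C2. C2 is attached to N4, and N4 is double bonded to N3. In the product C7 sits on N4. So C2-C7 breaks and C7-N4 forms, and C2, N4 and C7 make up a ring of three atoms at the transition state. The product is drawn with a formal negative charge on C2 and a formal positive charge on N4.

The forecast. The forecaster reasoned that neither formal charge in the product would be well stabilised. It reasoned that separating charge with no surrounding medium should be costly, so the product should lie high above the reactant. From that it expected a late transition state, with C7-N4 expected close to an ordinary single bond and C2-C7 expected to be stretched well past its resting length. The forecaster argued that the methyl group and the imino group on C7 would give the migrating carbon no real help, and, mistakenly, that the lone pair on N4 would be tied up in the azo unit, when in fact that pair lies in the plane of the unit and takes no part in its π bond. The barrier was therefore expected to be high, near the cost of the product itself.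

The calculation. The path has a single stage. The saddle point has a single imaginary frequency of 588i cm-1, and its geometry shows C7-N4 at 1.78 Å and C2-C7 at 1.97 Å at the transition state. For reference, the calculation gives a C2-C7 distance of 1.51 Å at the reactant end of the path and a C7-N4 distance of 1.46 Å at the product end of the path.

A convention to fix for the electronic side: by bond order is meant the Wiberg bond order in the IAO basis, by charge the IAO charge, at B3LYP-D3(BJ)/def2-SVP. The calculation gives a bond order of 0.48 for C7-N4 at the transition state and a bond order of 0.34 for C2-C7. The neighbouring nitrogen-nitrogen link shows a bond order of 1.51 for N4-N3. As an overall gauge, on average the two forming and breaking bonds stand at 58% of their change in bond order. On N4 the calculation gives a charge of -0.13 e on N4 at the reactant end of the path and a charge of 0.03 e on N4 at the transition state.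

Now the energies, and the convention for them: what follows is electronic energy at ωB97M-V/def2-TZVP on geometries from B3LYP-D3(BJ)/def2-SVP in the gas phase wherever nothing else is named, with each barrier counted from the minimum at the reactant end of the path. The climb comes out as a 73.1 kcal/mol barrier in electronic energy above the minimum at the reactant end of the path at ωB97M-V/def2-TZVP//B3LYP-D3(BJ)/def2-SVP in the gas phase. The product end gives a reaction energy of 43.7 kcal/mol in electronic energy between the minima at the two ends of the path at ωB97M-V/def2-TZVP//B3LYP-D3(BJ)/def2-SVP in the gas phase.

Verdicts, item by item. On the energy, the blind forecast of 52.0 kcal/mol for the barrier in electronic energy above the minimum at the reactant end of the path at ωB97M-V/def2-TZVP//B3LYP-D3(BJ)/def2-SVP in the gas phase came out 21.1 kcal/mol too low. On the place of the saddle point along the path, the blind forecast that the transition state would be late does not hold: the transition state is central. On the new bond, the blind forecast of 1.65 Å for C7-N4 at the transition state came out 0.13 Å too short, which counts as a hit. On the old bond, the forecast of 1.95 Å for C2-C7 came out 0.02 Å too short, which counts as a hit.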